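In `Cl[C:2]#[N+:7][O-:6].COC(=O)[C:3](Br)=[CH2:8]>>COC(=O)[C@:3]1(Br)[O:6][N:7]=[C:2](Cl)[CH2:8]1` two bonds have to be made, as C2-C8 forms and O6-C3 forms, and no bond breaks outright. The step drawn here, read from left to right, is a 1,3-dipolar cycloaddition of a nitrile oxide to an alkene. One partner, `[O-:6][N+:7]#[C:2]Cl`, is a nitrile oxide with chlorine on its carbon: C2 bears the chlorine and is triple-bonded to N7, N7 carries the formal positive charge, and O6, singly bonded to N7, carries the formal negative charge. The other partner, `[CH2:8]=[C:3](Br)C(=O)OC`, is an alkene with two different ends. C3 bears a bromine atom and the methyl ester group, attached through its carbonyl carbon, and has no hydrogen; C8 is a methylene end with two hydrogens and no other substituent. As drawn, the carbon end of the nitrile oxide, C2, is joined to the methylene end C8, and the oxygen end, O6, is joined to the substituted carbon C3. At the saddle point the reacting atoms form a ring of five atoms. In the same step C2-N7 drops to a double bond and C8-C3 drops to a single bond. O6 and N7 are joined by a single bond as drawn on both sides of the reaction, so the drawing shows no change there. The product, `COC(=O)[C@@:3]1(Br)[CH2:8][C:2](Cl)=[N:7][O:6]1`, contains a new five-membered ring of O6, N7, C2, C8 and C3. C2 now bears chlorine, a double bond to N7 and a single bond to C8; C3 now bears bromine, the ester group and O6, and is a stereocentre in the drawn product. The formal charges on N7 and O6 are gone. Electronic energies in the gas phase, barriers from the complex of the two partners; both levels on geometries from B3LYP-D3(BJ)/def2-SVP. The two molecules first bind to a complex that lies 7.0 kcal/mol below them at B3LYP-D3(BJ)/def2-SVP; from the separated molecules the saddle point stands at 1.7 kcal/mol: the barriers here count from the complex, where the climb starts. Keep basis-set superposition in mind: with a double-zeta basis, partners that sit close use each other's basis functions, so the complex and the saddle point both come out a few kcal/mol too low relative to the separated molecules. The barrier of this step: 8.7 kcal/mol at B3LYP-D3(BJ)/def2-SVP; 11.8 kcal/mol at ωB97M-V/def2-TZVP; the move, +3.1 kcal/mol. In its class, 1,474 steps computed alike, the same change comes to +2.7 kcal/mol in the median and to between +1.7 kcal/mol and +3.5 kcal/mol in eight of ten: this step lies inside that span. In eight of ten or more of these steps the class's median, added to the barrier at B3LYP-D3(BJ)/def2-SVP, gave the barrier at ωB97M-V/def2-TZVP to within 1.0 kcal/mol: on a next step of the class computed alike allow for that much. For this step the sum is 11.4 kcal/mol and the barrier at ωB97M-V/def2-TZVP 11.8 kcal/mol: 0.4 kcal/mol apart, within the allowance; taken as it is, the barrier at B3LYP-D3(BJ)/def2-SVP misses that at ωB97M-V/def2-TZVP by 3.1 kcal/mol; this step is itself among the 1,474 steps counted.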